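I begin with what the forecaster could see. It had the two drawn structures, the list of bonds that change, the level and the medium. It had no energy, no length, no bond order. I put myself in the same seat.

The reactant is `Fc1cccc(/[CH:5]=[CH:8]\[O:7][CH2:3][CH:1]=[CH2:9])c1`. The product is `Fc1cccc([C@@H:5]([CH2:9][CH:1]=[CH2:3])[CH:8]=[O:7])c1`. I read the labels off slowly. C5 carries the fluorophenyl ring and is double-bonded to C8. C8 is bonded to O7. O7 is bonded to the methylene carbon C3. C3 is bonded to C1, and C1 is double-bonded to the terminal carbon C9. That is a chain of six atoms, from C5 round to C9.

Now the product. C5 is bonded to C9, so C5-C9 forms. O7 is no longer joined to C3, so O7-C3 breaks. C8-O7 rises to a double bond, and an aldehyde appears. C3-C1 rises to a double bond. C5-C8 drops to a single bond. C1-C9 drops to a single bond. One bond forms, one bond breaks, four change their order. The reacting atoms close a ring of six atoms at the transition state, and its shape is a chair.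

Next, the forecaster's chain of thought. The forecaster reasoned that the aryl ring on C5 would give up its conjugation with the C5-C8 double bond as C5 becomes a stereocentre. It expected this to push the barrier somewhat above that of an unsubstituted allyl vinyl ether, and it thought the Z geometry would add to that. The forecaster argued that the aryl group should stabilise the character building up at C5. From this it expected a forming bond somewhat longer than in the parent case, and it expected a breaking carbon-oxygen bond stretched only moderately. The forecaster judged that the fluorine should matter hardly at all. The forecaster reasoned that a strongly exothermic reaction should not have a late transition state. It pictured the bond changes as roughly midway, and it guessed a central transition state.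

Now I go through the calculation, one question at a time. I take geometry before energy.

How long is the new carbon-carbon contact at the saddle point? The optimised structure has a C5-C9 distance of 2.47 Å at the transition state. The forecast of 2.35 Å for C5-C9 was 0.12 Å too short, which counts as a hit. For scale, the finished bond shows a C5-C9 distance of 1.56 Å at the product end of the path.

Then the bond that goes. It starts with an O7-C3 distance of 1.43 Å at the reactant end of the path. At the saddle point I find an O7-C3 distance of 2.01 Å at the transition state. On this length, the forecast of 1.95 Å for O7-C3 was 0.06 Å too short, which counts as a hit.

Lengths are one measure. I want a second one. A word on terms: by bond order is meant the Wiberg bond order in the IAO basis, by charge the IAO charge, at B3LYP-D3(BJ)/def2-SVP. The computed values are a bond order of 0.25 for C5-C9 at the transition state and a bond order of 0.37 for O7-C3. As shares of the whole change, C5-C9 has covered 26% of the way to its product bond order, and O7-C3 has covered 60% of the way to its product bond order. Along the path O7-C3 changes before C5-C9. The path has a single stage.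

Where on the path does the saddle point stand? On average the two forming and breaking bonds stand at 43% of their change in bond order at the transition state. The blind forecast that the transition state would be central holds: this is a central transition state.

Energy comes now. The convention: the level is B3LYP-D3(BJ)/def2-TZVP//B3LYP-D3(BJ)/def2-SVP in the gas phase and the energies are given in free energy (harmonic, 1 atm), unless something else is named; a barrier is counted from the reactant at its lowest located minimum. From reactant to product the calculation gives a -13.3 kcal/mol reaction energy in free energy (harmonic, 1 atm) between the separate, relaxed molecules of the two sides at B3LYP-D3(BJ)/def2-TZVP//B3LYP-D3(BJ)/def2-SVP in the gas phase. The climb to the chair comes out as a barrier of 25.5 kcal/mol in free energy (harmonic, 1 atm) above the reactant at its lowest located minimum at B3LYP-D3(BJ)/def2-TZVP//B3LYP-D3(BJ)/def2-SVP in the gas phase. As to that height, the blind forecast of 30.0 kcal/mol for the barrier in free energy (harmonic, 1 atm) above the reactant at its lowest located minimum at B3LYP-D3(BJ)/def2-TZVP//B3LYP-D3(BJ)/def2-SVP in the gas phase was 4.5 kcal/mol too high.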